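Let us start with what we have on the board: `CC(C)C/[CH:5]=[CH:4]/[CH2:9][B:8](Cl)Cl>>CC(C)C[C@H:5]([CH:4]=[CH2:9])[B:8](Cl)Cl`. On the left, C5 carries the isobutyl group and is joined by a double bond to C4. C4 is bonded to the methylene carbon C9, and C9 holds boron B8 with its two chlorine atoms. On the right, B8 and its chlorines stand on C5, which keeps the isobutyl group, and C4 and C9 make up a terminal vinyl group. Reading across, we see that B8-C5 forms and B8-C9 breaks, while C4-C5 drops to a single bond and C9-C4 rises to a double bond.

As drawn, from left to right, this step is a 1,3-borotropic shift of an allylboron compound.

From the structures one would expect a cyclic transition structure with boron bridging C5 and C9. One would also expect the empty orbital on boron to make the shift easy. The forecaster reasoned that the two chlorines should make boron more electrophilic, and that this should lower the barrier. It also reasoned that back-donation from the chlorines should partly fill the empty orbital, and that this should push the barrier up again. The forecaster expected the two effects to cancel roughly.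

For the energy of the step, the forecaster reasoned that the product should lose alkene substitution. It mistakenly thought that a secondary carbon should support boron slightly better, when boron generally prefers a primary carbon, but it judged that this supposed gain should be too small to repay the loss. The forecaster concluded that the step should be mildly uphill.

We turn now to the calculation, where the level is ωB97M-V/def2-TZVP//B3LYP-D3(BJ)/def2-SVP in the gas phase, the energies are given in electronic energy and a barrier is counted from the reactant at its lowest located minimum, unless something else is named. The saddle point stands at a barrier of 21.5 kcal/mol above the reactant at its lowest located minimum, in electronic energy at ωB97M-V/def2-TZVP//B3LYP-D3(BJ)/def2-SVP in the gas phase. The blind forecast of 15.0 kcal/mol for the barrier in electronic energy above the reactant at its lowest located minimum at ωB97M-V/def2-TZVP//B3LYP-D3(BJ)/def2-SVP in the gas phase was 6.5 kcal/mol too low.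

The same saddle point has a second zero, and from it we write a barrier of 21.0 kcal/mol above the minimum at the reactant end of the path, in electronic energy at ωB97M-V/def2-TZVP//B3LYP-D3(BJ)/def2-SVP in the gas phase.

Next we keep the structures and change the method. Level after level on the same structures (the saddle point and the minima on both sides, from B3LYP-D3(BJ)/def2-SVP), the barrier in electronic energy above the reactant at its lowest located minimum in the gas phase reads 24.5 kcal/mol at B3LYP-D3(BJ)/def2-SVP, 19.2 kcal/mol at M06-2X/6-311+G(d,p), 19.8 kcal/mol at M06-2X/def2-TZVP and 21.5 kcal/mol at ωB97M-V/def2-TZVP. Let us write out two of those shifts. In electronic energy in the gas phase, the change from B3LYP-D3(BJ)/def2-SVP to M06-2X/6-311+G(d,p)//B3LYP-D3(BJ)/def2-SVP lowers the barrier, counted from the reactant at its lowest located minimum, by 5.3 kcal/mol. Beside it we put the second one: in electronic energy in the gas phase, the change from B3LYP-D3(BJ)/def2-SVP to M06-2X/def2-TZVP//B3LYP-D3(BJ)/def2-SVP lowers the barrier, counted from the reactant at its lowest located minimum, by 4.7 kcal/mol.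

Last come the continuum media. At B3LYP-D3(BJ)/def2-SVP, in electronic energy, a conductor-like polarizable continuum model of acetonitrile in place of the gas phase lowers the barrier, counted from the reactant at its lowest located minimum, by 3.2 kcal/mol. With the other model of that solvent, at B3LYP-D3(BJ)/def2-SVP, in electronic energy, the SMD (solvation model based on density) continuum model of acetonitrile in place of the gas phase lowers the barrier, counted from the reactant at its lowest located minimum, by 2.8 kcal/mol. In the second solvent, at B3LYP-D3(BJ)/def2-SVP, in electronic energy, a conductor-like polarizable continuum model of toluene in place of the gas phase lowers the barrier, counted from the reactant at its lowest located minimum, by 1.7 kcal/mol. Then, with the other model again, at B3LYP-D3(BJ)/def2-SVP, in electronic energy, the SMD (solvation model based on density) continuum model of toluene in place of the gas phase lowers the barrier, counted from the reactant at its lowest located minimum, by 1.2 kcal/mol.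

Where does the step lead? The step ends with a reaction energy that comes to 4.0 kcal/mol between the minima at the two ends of the path, in electronic energy at ωB97M-V/def2-TZVP//B3LYP-D3(BJ)/def2-SVP in the gas phase. It also carries a reaction energy that comes to 4.0 kcal/mol between the minima at the two ends of the path, in electronic energy at B3LYP-D3(BJ)/def2-SVP in the gas phase. We also note a reaction energy that comes to 2.8 kcal/mol between the reactant and the product, each at its lowest located minimum, in electronic energy at ωB97M-V/def2-TZVP//B3LYP-D3(BJ)/def2-SVP in the gas phase. The blind forecast of 2.5 kcal/mol for the reaction energy in electronic energy between the reactant and the product, each at its lowest located minimum at ωB97M-V/def2-TZVP//B3LYP-D3(BJ)/def2-SVP in the gas phase was 0.3 kcal/mol too low, which counts as a hit.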